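Question: for the ring-forming addition `C[C:7](=[CH2:1])[C:8](Cl)=[CH2:3].[CH2:4]=[O:2]>>C[C:7]1=[C:8](Cl)[CH2:3][CH2:4][O:2][CH2:1]1`, how does the computed barrier differ among the levels applied to it?

Two bonds have to be made: C3-C4 forms and C1-O2 forms. None is broken outright. In the chlorinated diene `C[C:7](=[CH2:1])[C:8](Cl)=[CH2:3]`, C3-C8 drops to a single bond and C7-C1 drops to a single bond, while C8-C7, the single bond between the two inner carbons, rises to a double bond. In the other molecule, `[CH2:4]=[O:2]`, C4-O2 drops to a single bond. C7 carries the methyl group and C8 the chlorine atom. The methylene end next to the chlorine-bearing carbon, C3, is joined to the carbon atom of the carbonyl partner, and the methylene end next to the methyl-bearing carbon, C1, is joined to its oxygen atom. The result is `CC1=C(Cl)CCOC1`, a six-membered ring with one oxygen atom and one double bond, whose two carbons keep the methyl group and the chlorine atom.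

The saddle point and the minima on both sides were optimised at B3LYP-D3(BJ)/def2-SVP in the gas phase; every other level is a single point on those structures. What does the dispersion term do to the barrier? What does going to each of the other levels do to it? How high is the barrier at each, and what is the reaction energy?

As a convention, energies are given in electronic energy at B3LYP-D3(BJ)/def2-SVP in the gas phase, unless something else is named, and a barrier is counted from the separated molecules.

The shifts come first. In the calculation, at B3LYP-D3(BJ)/def2-SVP, in electronic energy, the D3(BJ) dispersion term lowers the barrier, counted from the separated molecules, by 5.2 kcal/mol. Next, going from B3LYP-D3(BJ)/def2-SVP to M06-2X/6-31G(d)//B3LYP-D3(BJ)/def2-SVP, in electronic energy in the gas phase, raises the barrier, counted from the separated molecules, by 3.0 kcal/mol. Finally, going from B3LYP-D3(BJ)/def2-SVP to PBE0-D3(BJ)/def2-TZVP//B3LYP-D3(BJ)/def2-SVP, in electronic energy in the gas phase, moves the barrier, counted from the separated molecules, by 0.3 kcal/mol, which counts as about the same.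

Now the barriers themselves, in the same order of levels. The geometry's own level yields a 15.8 kcal/mol barrier in electronic energy above the separated molecules at B3LYP-D3(BJ)/def2-SVP in the gas phase. With the dispersion term left out, the computed value is a 21.0 kcal/mol barrier in electronic energy above the separated molecules at B3LYP/def2-SVP//B3LYP-D3(BJ)/def2-SVP in the gas phase. The next single point has an 18.8 kcal/mol barrier in electronic energy above the separated molecules at M06-2X/6-31G(d)//B3LYP-D3(BJ)/def2-SVP in the gas phase. The remaining one has a 15.6 kcal/mol barrier in electronic energy above the separated molecules at PBE0-D3(BJ)/def2-TZVP//B3LYP-D3(BJ)/def2-SVP in the gas phase.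

The energy of the whole step is the remaining question. For the geometry's own level the calculation finds a reaction energy in electronic energy between the separate, relaxed molecules of the two sides at B3LYP-D3(BJ)/def2-SVP in the gas phase that comes to -34.9 kcal/mol. Leaving out the dispersion term leads to a reaction energy in electronic energy between the separate, relaxed molecules of the two sides at B3LYP/def2-SVP//B3LYP-D3(BJ)/def2-SVP in the gas phase that comes to -30.9 kcal/mol. Then comes a reaction energy in electronic energy between the separate, relaxed molecules of the two sides at M06-2X/6-31G(d)//B3LYP-D3(BJ)/def2-SVP in the gas phase that comes to -40.8 kcal/mol. The list closes with a reaction energy in electronic energy between the separate, relaxed molecules of the two sides at PBE0-D3(BJ)/def2-TZVP//B3LYP-D3(BJ)/def2-SVP in the gas phase that comes to -39.0 kcal/mol.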